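Which groups sit on the reacting atoms of `c1ccc([C:9]#[N+:1][N-:7][C:3](C2OCCO2)=[CH2:5])cc1>>c1ccc([C:9]2=[N:1][N:7]=[C:3](C3OCCO3)[CH2:5]2)cc1`? C9 bears a phenyl ring. C3 bears a dioxolane ring, joined through the carbon that stands between the two oxygens of that ring, and C3 carries no hydrogen. C5 is a methylene end with its two hydrogens. N1 and N7 carry no substituent: N1 has the formal positive charge and N7 the formal negative charge.

The step drawn here, read from left to right, is a 1,5-electrocyclisation of an N-vinyl nitrile imine.

How are these atoms linked in the reactant? They make an open chain of five, in the order C9, N1, N7, C3, C5. A carbon-nitrogen triple bond stands at one end of the chain and a carbon-carbon double bond at the other. N7 lies between N1 and C3, with a single bond to each as drawn.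

Which bond is new? C9-C5 forms. It joins the two ends of the chain, so a ring closes. No bond breaks.

Which bonds change their order? N7-C3 rises to a double bond. C3-C5 drops to a single bond. C9-N1, a triple bond in the reactant, drops to a double bond.

What does the product hold? It has a new five-membered ring of three carbons and two nitrogens, and no atom in it bears a formal charge. The methylene group now stands in that ring, between the carbon with the phenyl ring and the carbon with the dioxolane ring. Both of these groups are drawn the same on each side of the arrow.

Counted from the reactant at its lowest located minimum: electronic energies, gas phase, geometries from B3LYP-D3(BJ)/def2-SVP throughout. -5.0 kcal/mol: by so much this step's barrier moves from M06-2X/def2-TZVP, 18.4 kcal/mol, to ωB97M-V/def2-TZVP, 13.4 kcal/mol. Its class, 100 steps computed alike, has a median of -4.1 kcal/mol for that change, with eight of ten from -5.1 kcal/mol to -3.7 kcal/mol: this step lies inside that span. What to allow for on a next step of this class computed alike: 1.0 kcal/mol around the barrier at M06-2X/def2-TZVP with the class's median added, as in eight of ten or more of these steps. For this step the sum is 14.3 kcal/mol and the barrier at ωB97M-V/def2-TZVP 13.4 kcal/mol: 0.9 kcal/mol apart, within the allowance; with nothing added the two barriers lie 5.0 kcal/mol apart; this step is one of the 100 steps counted.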